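In `CC(C)C[C:2]([CH2:6][O:9][CH:5]=[CH2:4])=[CH2:7]` the oxygen O9 links two unsaturated parts. On one side it carries the vinyl group C5=C4, with C4 as a free methylene end. On the other side it is bonded to the methylene C6, which sits on C2. C2 also bears the isobutyl group and the terminal methylene C7.

Which bonds must change to reach `CC(C)C[C:2](=[CH2:6])[CH2:7][CH2:4][CH:5]=[O:9]`? C4-C7 forms and O9-C6 breaks. C5-O9 rises to a double bond, which makes the aldehyde, and C6-C2 rises to a double bond as well. C4-C5 drops to a single bond, and C2-C7 drops to a single bond. The isobutyl group stays on C2 throughout, next to the reacting atoms and outside the set of bonds that change.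

What shape does the saddle point take? In the optimised structure the reacting atoms form a ring of six atoms, a chair. This geometry, like the minima on both sides, was found at B3LYP-D3(BJ)/def2-SVP; every other level enters as a single point on those structures.

How high is the barrier, and how does the number depend on the level named with it? A convention comes before any energy: what follows is electronic energy at B3LYP-D3(BJ)/def2-SVP in the gas phase wherever nothing else is named, with each barrier counted from the reactant at its lowest located minimum.

What does a change of basis set alone do here? According to the calculation, going from B3LYP-D3(BJ)/def2-SVP to B3LYP-D3(BJ)/def2-TZVP//B3LYP-D3(BJ)/def2-SVP, in electronic energy in the gas phase, lowers the barrier, counted from the reactant at its lowest located minimum, by 1.7 kcal/mol.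

What comes of keeping the basis set and changing to the next method? Here going from B3LYP-D3(BJ)/def2-SVP to PBE0-D3(BJ)/def2-SVP//B3LYP-D3(BJ)/def2-SVP, in electronic energy in the gas phase, raises the barrier, counted from the reactant at its lowest located minimum, by 2.8 kcal/mol.

Two levels remain, which share a method and differ in basis set. For the one, going from B3LYP-D3(BJ)/def2-SVP to M06-2X/6-31G(d)//B3LYP-D3(BJ)/def2-SVP, in electronic energy in the gas phase, raises the barrier, counted from the reactant at its lowest located minimum, by 5.2 kcal/mol. For the other, going from B3LYP-D3(BJ)/def2-SVP to M06-2X/6-311+G(d,p)//B3LYP-D3(BJ)/def2-SVP, in electronic energy in the gas phase, raises the barrier, counted from the reactant at its lowest located minimum, by 5.0 kcal/mol.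

Which barriers stand behind these shifts? At the geometry's own level the computed profile has a barrier in electronic energy above the reactant at its lowest located minimum at B3LYP-D3(BJ)/def2-SVP in the gas phase that comes to 28.6 kcal/mol. Next stands a barrier in electronic energy above the reactant at its lowest located minimum at B3LYP-D3(BJ)/def2-TZVP//B3LYP-D3(BJ)/def2-SVP in the gas phase that comes to 26.9 kcal/mol. The single point that follows yields a barrier in electronic energy above the reactant at its lowest located minimum at PBE0-D3(BJ)/def2-SVP//B3LYP-D3(BJ)/def2-SVP in the gas phase that comes to 31.5 kcal/mol. Then comes a barrier in electronic energy above the reactant at its lowest located minimum at M06-2X/6-31G(d)//B3LYP-D3(BJ)/def2-SVP in the gas phase that comes to 33.9 kcal/mol. The series closes with a barrier in electronic energy above the reactant at its lowest located minimum at M06-2X/6-311+G(d,p)//B3LYP-D3(BJ)/def2-SVP in the gas phase that comes to 33.7 kcal/mol.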